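`COc1ccc([C:5]#[N+:6][N-:7]C)cc1.OC[C:4]#[CH:8]`

Notes to self on one saddle point and the many numbers it carries. C5 bears a methoxyphenyl ring and is joined to N6, the formally positive nitrogen. N7, next along, is formally negative and bears a methyl group. On the other partner, C4 bears a hydroxymethyl group and C8 bears a single hydrogen, with a triple bond between them. The whole change: `COc1ccc([C:5]#[N+:6][N-:7]C)cc1.OC[C:4]#[CH:8]>>COc1ccc(-[c:5]2[n:6][n:7](C)[c:4](CO)[cH:8]2)cc1`. As drawn, from left to right, this step is a 1,3-dipolar cycloaddition of a nitrile imine to an alkyne. Two bonds form, C5-C8 and N7-C4. The product holds a five-membered ring.

The forecaster reasoned that this dipole was reactive and would cost little to distort. It expected the methoxyphenyl ring on C5 to delocalize the dipole and raise the barrier slightly. The hydroxymethyl group should leave the frontier orbitals of the alkyne nearly unchanged. For the reaction energy, it reasoned that pi bonds of a high-energy dipole and of the alkyne would be traded for two new sigma bonds and an aromatic ring. The forecaster expected the step to release energy. The forecaster thought the stabilisation of the starting dipole by the aryl group would temper that release slightly.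

Time to fix a convention: what follows is electronic energy at ωB97M-V/def2-TZVP on geometries from B3LYP-D3(BJ)/def2-SVP in the gas phase, with each barrier counted from the complex of the two partners, wherever nothing else is named. The saddle point carries a 12.4 kcal/mol barrier above the complex of the two partners, in electronic energy at ωB97M-V/def2-TZVP//B3LYP-D3(BJ)/def2-SVP in the gas phase. On the height of that climb, the blind forecast of 13.0 kcal/mol for the barrier in electronic energy above the complex of the two partners at ωB97M-V/def2-TZVP//B3LYP-D3(BJ)/def2-SVP in the gas phase came out 0.6 kcal/mol too high, which counts as a hit.

Now go one kind of energy at a time, starting from that bare electronic figure. Zero-point energy comes first, giving a 12.4 kcal/mol barrier above the complex of the two partners, in electronic energy with zero-point energy at ωB97M-V/def2-TZVP//B3LYP-D3(BJ)/def2-SVP in the gas phase. At B3LYP-D3(BJ)/def2-SVP in the gas phase, electronic energy with zero-point energy in place of electronic energy moves the barrier, counted from the complex of the two partners, by 0.0 kcal/mol: the two values count as about the same. Enthalpy is next, with an 11.4 kcal/mol barrier above the complex of the two partners, in enthalpy at ωB97M-V/def2-TZVP//B3LYP-D3(BJ)/def2-SVP in the gas phase. At B3LYP-D3(BJ)/def2-SVP in the gas phase, enthalpy in place of electronic energy moves the barrier, counted from the complex of the two partners, by 1.0 kcal/mol: the two values count as about the same. The harmonic treatment of free energy brings a 15.4 kcal/mol barrier above the complex of the two partners, in free energy (harmonic, 1 atm) at ωB97M-V/def2-TZVP//B3LYP-D3(BJ)/def2-SVP in the gas phase. At B3LYP-D3(BJ)/def2-SVP in the gas phase, free energy (harmonic, 1 atm) in place of electronic energy raises the barrier, counted from the complex of the two partners, by 3.0 kcal/mol. Switching the standard state gives a 15.4 kcal/mol barrier above the complex of the two partners, in free energy (harmonic, 1 M) at ωB97M-V/def2-TZVP//B3LYP-D3(BJ)/def2-SVP in the gas phase.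

The treatment of low modes after Grimme gives each vibration an entropy between that of a harmonic oscillator and that of a free rotor, the softer the vibration the closer to the rotor, while zero-point energy and enthalpy stay harmonic. That treatment yields a 14.0 kcal/mol barrier above the complex of the two partners, in free energy (low modes after Grimme, 1 atm) at ωB97M-V/def2-TZVP//B3LYP-D3(BJ)/def2-SVP in the gas phase. Its other standard state yields a 14.0 kcal/mol barrier above the complex of the two partners, in free energy (low modes after Grimme, 1 M) at ωB97M-V/def2-TZVP//B3LYP-D3(BJ)/def2-SVP in the gas phase. At B3LYP-D3(BJ)/def2-SVP in the gas phase, free energy (low modes after Grimme, 1 atm) in place of electronic energy raises the barrier, counted from the complex of the two partners, by 1.6 kcal/mol.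

Now hold the structures still and vary the method. Keeping the structures of the saddle point and of the minima on both sides as B3LYP-D3(BJ)/def2-SVP gave them, the barrier in electronic energy above the complex of the two partners in the gas phase is 9.9 kcal/mol at B3LYP-D3(BJ)/def2-SVP, 11.4 kcal/mol at B3LYP-D3(BJ)/def2-TZVP, 12.6 kcal/mol at ωB97X-D/def2-SVP and 12.4 kcal/mol at ωB97M-V/def2-TZVP. Swapping the basis set alone, from B3LYP-D3(BJ)/def2-SVP to B3LYP-D3(BJ)/def2-TZVP//B3LYP-D3(BJ)/def2-SVP the barrier, counted from the complex of the two partners, rises by 1.5 kcal/mol; both barriers are in electronic energy in the gas phase. Swapping the functional alone, from B3LYP-D3(BJ)/def2-SVP to ωB97X-D/def2-SVP//B3LYP-D3(BJ)/def2-SVP the barrier, counted from the complex of the two partners, rises by 2.7 kcal/mol; both barriers are in electronic energy in the gas phase.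

The medium comes last, with four continuum treatments to go through. First, going from the gas phase to a conductor-like polarizable continuum model of acetonitrile at B3LYP-D3(BJ)/def2-SVP, in electronic energy, moves the barrier, counted from the complex of the two partners, by 0.8 kcal/mol: the two values count as about the same. Second, going from the gas phase to the SMD (solvation model based on density) continuum model of acetonitrile at B3LYP-D3(BJ)/def2-SVP, in electronic energy, moves the barrier, counted from the complex of the two partners, by 0.9 kcal/mol: the two values count as about the same. Third, going from the gas phase to a conductor-like polarizable continuum model of toluene at B3LYP-D3(BJ)/def2-SVP, in electronic energy, moves the barrier, counted from the complex of the two partners, by 0.5 kcal/mol: the two values count as about the same. Finally, going from the gas phase to the SMD (solvation model based on density) continuum model of toluene at B3LYP-D3(BJ)/def2-SVP, in electronic energy, moves the barrier, counted from the complex of the two partners, by 0.7 kcal/mol: the two values count as about the same.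

Last stop is where the step leads. The path shows a reaction energy that comes to -101.6 kcal/mol between the minima at the two ends of the path, in electronic energy at B3LYP-D3(BJ)/def2-SVP in the gas phase. The step has a reaction energy that comes to -105.5 kcal/mol between the minima at the two ends of the path, in electronic energy at ωB97M-V/def2-TZVP//B3LYP-D3(BJ)/def2-SVP in the gas phase. The blind forecast of -72.0 kcal/mol for the reaction energy in electronic energy between the minima at the two ends of the path at ωB97M-V/def2-TZVP//B3LYP-D3(BJ)/def2-SVP in the gas phase came out 33.5 kcal/mol too high.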